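Take one pair of starting structures, `C[CH:1]=[C:2]=O` and `CC(C)[CH:7]=[O:5]`, and ask what can differ between the two paths that leave them. The list of bonds offers nothing to separate them. On either path C1-C7 forms and C2-O5 forms. On either path C1-C2 drops to a single bond and C7-O5 drops to a single bond. Each product holds a ring of four atoms, three carbons and one oxygen.

What differs, then? The name of the product, and nothing in its connections. The trans lactone path is `C[CH:1]=[C:2]=O.CC(C)[CH:7]=[O:5]>>CC(C)[C@H:7]1[C@H:1](C)[C:2](=O)[O:5]1` and ends at `CC(C)[C@@H]1OC(=O)[C@H]1C`. The cis lactone path is `C[CH:1]=[C:2]=O.CC(C)[CH:7]=[O:5]>>CC(C)[C@H:7]1[C@@H:1](C)[C:2](=O)[O:5]1` and ends at `CC(C)[C@@H:7]1[O:5][C:2](=O)[C@@H:1]1C`. In both products C7 carries the isopropyl group and C1 carries the methyl group, and the two drawings part at C1 alone, in the configuration written there.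

A drawing fixes which atoms end up joined. It gives no height for the crossing and no account of the structure at the crossing, and a sceptic will grant nothing on either point until a number is on the table. Three things have to be known. Where does each transition state stand between the starting molecules and the ring? How high is each barrier? And if the barriers can be told apart, does anything in the two transition states differ alongside them?

Talk of charges and of how far bonds have come needs its measure named: the bond orders are of Wiberg's kind, in the IAO basis and the charges are IAO charges, at B3LYP-D3(BJ)/def2-SVP.

Take the position of the crossing on each path. In the calculation, the transition state is early in both paths.

Now comes the question that no drawing can settle, the energy. What follows is electronic energy at ωB97M-V/def2-TZVP on geometries from B3LYP-D3(BJ)/def2-SVP in the gas phase wherever nothing else is named, with each barrier counted from the separated molecules. How high is each barrier, then? The barrier in electronic energy above the separated molecules at ωB97M-V/def2-TZVP//B3LYP-D3(BJ)/def2-SVP in the gas phase on the cis lactone path, 23.1 kcal/mol, and that on the trans lactone path, 22.5 kcal/mol, are about the same.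

Can a gap of that kind carry a verdict? The barrier in electronic energy above the separated molecules at ωB97M-V/def2-TZVP//B3LYP-D3(BJ)/def2-SVP in the gas phase of the trans lactone path and that of the cis lactone path lie 0.6 kcal/mol apart, which counts as about the same. On the choice between the two, the trans lactone path and the cis lactone path lie too close to name a winner.

The sceptic still has the structures to look into. Do two transition states of one reaction, with one list of changing bonds, differ anywhere at all? Start with what they share: the two paths are about the same in the mean share of their change in bond order that the two forming bonds have made, the charge on C1, the charge on C2 and the charge on C7, all at the transition state.

That leaves the atom O5, the carbonyl oxygen of the starting molecule, which ends up as the ring oxygen. What charge does it carry at each crossing? The charge on O5 at the transition state of the cis lactone path, -0.41 e, is more negative than that at the transition state of the trans lactone path, -0.36 e.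

Then the balance between the two forming bonds needs testing. Do they keep the same pace on the two paths? The synchronicity at the transition state of the trans lactone path, 0.77, is smaller than that at the transition state of the cis lactone path, 0.87.

The lactones themselves are a separate matter from the crossings, and they need a question of their own. How do the two sides of each reaction compare once everything has relaxed? The reaction energy in electronic energy between the separate, relaxed molecules of the two sides at ωB97M-V/def2-TZVP//B3LYP-D3(BJ)/def2-SVP in the gas phase on the cis lactone path, -34.1 kcal/mol, is higher than that on the trans lactone path, -35.5 kcal/mol.

One check remains, on the method. The geometries came from a cheaper calculation, and that calculation has energies of its own to set beside those already given. For the reader to weigh, the barrier in electronic energy above the separated molecules at B3LYP-D3(BJ)/def2-SVP in the gas phase on the cis lactone path, 19.9 kcal/mol, and that on the trans lactone path, 18.9 kcal/mol, are about the same.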